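The bonds that have to be made and broken are read from the labels of `N[N:9]([CH:5]=O)[C:6](=O)[OH:1]>>O=[CH:5][OH:1].N[N:9]=[C:6]=O`. A carbon-oxygen bond forms, a carbon-nitrogen bond breaks, a carbon-oxygen bond breaks and a carbon-nitrogen single bond becomes a double bond: this pattern the step shares with the other members of its class, steps that start from one molecule, all from two public data sets, all recomputed at one level. In the steps of one class the same bonds change and the same ones share an atom; the members have at most 10 non-hydrogen atoms.

The reactant `N[N:9]([CH:5]=O)[C:6](=O)[OH:1]` is an open-chain molecule built on two linked nitrogens. N9 carries three substituents: an amino group, a formyl group through C5 and a carboxylic acid group through C6, and it bears no hydrogen of its own. C5 bears one hydrogen and a doubly bonded oxygen. C6 bears a doubly bonded oxygen and the hydroxyl oxygen O1, and O1 bears the acid hydrogen.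

C5-O1 forms between the hydroxyl oxygen and the formyl carbon. N9-C5 breaks, which detaches the formyl carbon from the nitrogen. C6-O1 breaks, which takes the hydroxyl oxygen from the acid carbon. N9-C6 rises to a double bond. At the saddle point the reacting atoms O1, C5, N9 and C6 form a ring of four atoms.

One molecule gives two products. In formic acid, `O=[CH:5][OH:1]`, C5 now bears the hydroxyl group of O1. In `N[N:9]=[C:6]=O`, N9 and C6 are joined by a double bond, and C6 now bears two double bonds, one to N9 and one to its oxygen.

The two barriers are taken from the minimum at the reactant end of the path; one level serves throughout, B3LYP-D3(BJ)/def2-SVP, for geometries and harmonic frequencies too; free energies are for an ideal gas at 1 atm, 298.15 K; in this class one molecule passes through the saddle point. Zero-point energy, thermal enthalpy and entropy all change on the way up; the first two changes, and minus the temperature times the third, make the electronic barrier a free energy of activation. In free energy the barrier of this step reads 62.0 kcal/mol, in electronic energy 64.1 kcal/mol: they differ by the correction, -2.1 kcal/mol. 134 steps counted for the class: a median correction of -2.9 kcal/mol, four in five between -4.4 kcal/mol and -1.5 kcal/mol; this step's correction lies inside that range. Taking 2.9 kcal/mol off the electronic barrier of each of these steps gave the one in free energy to within 1.5 kcal/mol in at least four cases in five: the margin to keep. On this step the rule predicts 61.2 kcal/mol, the calculation finds 62.0 kcal/mol, 0.8 kcal/mol away, inside the margin.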